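`COCc1ccccc1[C:8]1=[CH:7][C:3](=[O:2])[C:6](=[O:10])[O:9]1`

How high is the barrier of this step, and what does the number come to at other levels of theory?

Let us begin with the groups in the drawing. The ring has five members: O9, C6, C3, C7 and C8. C6 stands between the ring oxygen O9 and C3, and it carries the carbonyl oxygen O10. C3 carries the carbonyl oxygen O2. C7 bears one hydrogen. C8 bears O9 and a benzene ring, which has a methoxymethyl group on the ring carbon next to the one joined to C8.

Now write out the step in full: `COCc1ccccc1[C:8]1=[CH:7][C:3](=[O:2])[C:6](=[O:10])[O:9]1>>COCc1ccccc1[C:8]([CH:7]=[C:3]=[O:2])=[O:9].[C-:6]#[O+:10]`

The step drawn here, read from left to right, is a loss of carbon monoxide from a furan-2,3-dione to an alpha-oxoketene.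

Compare the two sides atom by atom. O9-C6 breaks and C6-C3 breaks, so two bonds go, and C6 leaves the ring with O10 attached. O9-C8 rises to a double bond. C3-C7 also rises to a double bond, while C7-C8 drops to a single bond and C6-O10 rises to a triple bond. The methoxymethyl group and the benzene ring are drawn alike on both sides.

The saddle point and the minima on both sides were optimised at B3LYP-D3(BJ)/def2-SVP, and every other level is a single point on those geometries. That leaves three questions. How high is the saddle point at the level of the geometry? What do the other two levels give for it? And what does each level give for the step as a whole?

Before any energy, a word on the convention: barriers are counted from the reactant at its lowest located minimum; unless something else is named they are given in electronic energy, in the gas phase, at B3LYP-D3(BJ)/def2-SVP. The calculation gives a barrier of 28.6 kcal/mol in electronic energy above the reactant at its lowest located minimum at B3LYP-D3(BJ)/def2-SVP in the gas phase. A change of basis set brings a barrier of 27.1 kcal/mol in electronic energy above the reactant at its lowest located minimum at B3LYP-D3(BJ)/6-31G(d)//B3LYP-D3(BJ)/def2-SVP in the gas phase. A change of both functional and basis set brings a barrier of 29.4 kcal/mol in electronic energy above the reactant at its lowest located minimum at M06-2X/def2-TZVP//B3LYP-D3(BJ)/def2-SVP in the gas phase.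

Now the step as a whole, taken in the same order of levels. The starting point here is a reaction energy in electronic energy between the separate, relaxed molecules of the two sides at B3LYP-D3(BJ)/def2-SVP in the gas phase that comes to 22.4 kcal/mol. With the other basis set comes a reaction energy in electronic energy between the separate, relaxed molecules of the two sides at B3LYP-D3(BJ)/6-31G(d)//B3LYP-D3(BJ)/def2-SVP in the gas phase that comes to 22.2 kcal/mol. With the other functional and basis set comes a reaction energy in electronic energy between the separate, relaxed molecules of the two sides at M06-2X/def2-TZVP//B3LYP-D3(BJ)/def2-SVP in the gas phase that comes to 14.6 kcal/mol.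

Return to the barrier and set each single point beside the geometry's own level. Taking the change of basis set, in electronic energy in the gas phase, the change from B3LYP-D3(BJ)/def2-SVP to B3LYP-D3(BJ)/6-31G(d)//B3LYP-D3(BJ)/def2-SVP lowers the barrier, counted from the reactant at its lowest located minimum, by 1.5 kcal/mol. For the remaining level, in electronic energy in the gas phase, the change from B3LYP-D3(BJ)/def2-SVP to M06-2X/def2-TZVP//B3LYP-D3(BJ)/def2-SVP moves the barrier, counted from the reactant at its lowest located minimum, by 0.8 kcal/mol, which counts as about the same.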